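I begin with what the forecaster had in front of it. It had the structures, the bonds that change, the level and the medium. It had no number from the calculation. I look at the same drawing: `c1cncc([B:6](c2cccnc2)[CH2:2][C:9]#[N:8])c1>>c1cncc([B:6](c2cccnc2)[N:8]=[C:9]=[CH2:2])c1`

The step drawn here, read from left to right, is a 1,3 shift of boron from carbon to nitrogen in alpha-boryl nitriles.

I read the left side. B6 carries two pyridine rings and C2. C2 is a methylene carbon bonded to C9. C9 is triple bonded to N8. Now the right side. B6 carries the same two rings and N8. N8 is double bonded to C9, and C9 is double bonded to C2. So B6-N8 forms and B6-C2 breaks. C2-C9 rises to a double bond. C9-N8 drops to a double bond. I am clear on the drawing.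

Now the forecast. The forecaster pictured a ring of B6, C2, C9 and N8 on the way across. It reasoned that the empty orbital on boron should take up the lone pair of N8 while B6-C2 loosens. It thought that N8 would have to bend in to reach boron. It expected that bending and the stretch of B6-C2 to cost energy. It argued that the strong boron-nitrogen bond would pay part of that back. It guessed a barrier from that balance. It expected B6-C2 to be stretched beyond its normal length at the transition state. It expected B6-N8 to be still long there. It judged that both bonds would be partly made. It concluded that the transition state would be central.

I turn to the calculation and take the breaking bond. I start from a B6-C2 distance of 1.61 Å at the reactant end of the path. I move to the saddle point. There the calculation has a B6-C2 distance of 2.05 Å at the transition state. The forecast of 2.05 Å for B6-C2 is exactly the calculated value and counts as a hit.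

Now I take the forming bond. The same structure holds a B6-N8 distance of 1.70 Å. The forecast of 1.85 Å for B6-N8 is 0.15 Å longer than the calculated value and counts as a hit. I jump to the other end for scale. The path ends with a B6-N8 distance of 1.40 Å at the product end of the path.

Distances are one measure. Bond orders are the second. Bond orders are Wiberg bond orders in the IAO basis and charges are IAO charges, at B3LYP-D3(BJ)/def2-SVP. Back at the saddle point, the calculation has a B6-N8 bond order of 0.60 at the transition state and a B6-C2 bond order of 0.45. The two bonds of the chain stand at a C2-C9 bond order of 1.37 and a C9-N8 bond order of 2.20. How much of the change is that? B6-N8 has made 48% of its change in bond order. B6-C2 has made 59% of its change in bond order. On average the two forming and breaking bonds stand at 53% of their change in bond order. I also note a synchronicity of 0.90 at the transition state. As to the look of the saddle point, the blind forecast that the transition state would be central holds: the transition state is central.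

How many stages does the path have? The path has a single stage.

I check the charges on two atoms. For B6 I set side by side a charge of 0.28 e on B6 at the reactant end of the path and a charge of 0.28 e on B6 at the transition state. For C2 the pair is a charge of -0.41 e on C2 at the reactant end of the path and a charge of -0.35 e on C2 at the transition state.

That leaves the energy. I kept it for the end. Energies are given in electronic energy at PBE0-D3(BJ)/def2-TZVP//B3LYP-D3(BJ)/def2-SVP in the gas phase and a barrier is counted from the minimum at the reactant end of the path, unless something else is named. Over the whole step the calculation puts down a -4.6 kcal/mol reaction energy at PBE0-D3(BJ)/def2-TZVP//B3LYP-D3(BJ)/def2-SVP in the gas phase, in electronic energy, between the minima at the two ends of the path. The climb is the number I want now. The calculation gives a barrier of 25.1 kcal/mol at PBE0-D3(BJ)/def2-TZVP//B3LYP-D3(BJ)/def2-SVP in the gas phase, in electronic energy, above the minimum at the reactant end of the path. The blind forecast of 28.0 kcal/mol for the barrier in electronic energy above the minimum at the reactant end of the path at PBE0-D3(BJ)/def2-TZVP//B3LYP-D3(BJ)/def2-SVP in the gas phase lies 2.9 kcal/mol over the calculated value.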